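`C[N-:8][N+:7]#[C:1]C(F)(F)F.C1CC1[CH:9]=[CH2:4]`

Let us put the bonds on the whiteboard. C1-C9 forms and N8-C4 forms; those are the two new bonds, and nothing as drawn breaks outright. The partners are `C[N-:8][N+:7]#[C:1]C(F)(F)F` and `C1CC1[CH:9]=[CH2:4]`, and the product is `C[N:8]1[N:7]=[C:1](C(F)(F)F)[C@@H:9](C2CC2)[CH2:4]1`.

We read the connectivity off the drawings. In the three-atom partner, C1 carries the trifluoromethyl group and is triply bonded to N7, which bears the formal positive charge. N7 is singly bonded to N8, which bears the formal negative charge and a methyl group. In the alkene, C9 carries the cyclopropyl ring and C4 is the methylene end. So the trifluoromethyl-bearing carbon meets the cyclopropyl-bearing carbon, and the methylated nitrogen meets the methylene carbon. In the drawn product the carbon-nitrogen triple bond has become a double bond and the alkene double bond has become a single bond. At the transition state the reacting atoms form a ring of five atoms.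

What is open? Where along the path does the transition state lie? How high is the climb? How far has each of the two new bonds come at the points we can look at? Does the path run through one stage, or does it pause somewhere?

We need conventions for what comes next. For the bonding, charges are IAO charges and bond orders are Wiberg bond orders in the IAO basis. For the energies, barriers are counted from the complex of the two partners; unless something else is named they are given in electronic energy, in the gas phase, at B3LYP-D3(BJ)/def2-SVP.

We start on the reactant side of the summit and look at the two gaps, carbon to carbon and nitrogen to carbon, with the energy beside them: at 25% of the stretch of the path in which the bonds change the electronic energy at B3LYP-D3(BJ)/def2-SVP in the gas phase is 9.2 kcal/mol above the complex of the two partners, with C1-C9 at 2.45 Å (bond order 0.15), N8-C4 at 2.55 Å (0.13).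

Now the question of the summit itself. In the calculation the transition state comes at 34% of the stretch of the path in which the bonds change, and judged by how far the bond changes have come, the transition state is early. At that place the five-atom ring is still open on two sides, and the distances across both openings are the thing to read: at 34% of the stretch of the path in which the bonds change the electronic energy at B3LYP-D3(BJ)/def2-SVP in the gas phase is 9.8 kcal/mol above the complex of the two partners, with C1-C9 at 2.34 Å (bond order 0.24), N8-C4 at 2.44 Å (0.21).

How high is that, stated as a barrier? The geometry's own level yields a 9.8 kcal/mol barrier in electronic energy above the complex of the two partners at B3LYP-D3(BJ)/def2-SVP in the gas phase. Single points on the same geometries give an 11.7 kcal/mol barrier in electronic energy above the complex of the two partners at ωB97M-V/def2-TZVP//B3LYP-D3(BJ)/def2-SVP in the gas phase.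

Past the summit we ask where each new bond reaches its midpoint. For the carbon-carbon contact, C1-C9 is half changed at 52% of the stretch of the path in which the bonds change. For the nitrogen-carbon contact, N8-C4 is half changed at 56% of that stretch.

Is there any resting place on the way across? As computed, the path has a single stage.

What remains is the product end, where we look once again at the same two distances and at the energy of the closing five-membered heterocycle: at 97% of the stretch of the path in which the bonds change the electronic energy at B3LYP-D3(BJ)/def2-SVP in the gas phase is 41.6 kcal/mol below the complex of the two partners, with C1-C9 at 1.63 Å (bond order 0.94), N8-C4 at 1.66 Å (0.90).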